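`C[Si:8](C)(C)[C@@H:1]1[CH:5]=[CH:7][CH:6]=[C:9]1F`

A trimethylsilyl group sits on C1 of the ring, and the neighbouring ring carbon C9 bears the group that varies: fluoro in `C[Si:8](C)(C)[C@@H:1]1[CH:5]=[CH:7][CH:6]=[C:9]1F`, nitro in `C[Si:8](C)(C)[C@H:1]1[CH:5]=[CH:7][CH:6]=[C:9]1[N+](=O)[O-]`. Each reactant is a five-membered carbon ring with two double bonds. In the step the silicon moves from one carbon to its neighbour: the Si8-C9 bond forms and the Si8-C1 bond breaks. Around the ring, C1-C5 and C6-C7 rise to double bonds, and C9-C6 and C7-C5 drop to single bonds. The one change in structure therefore stands directly on an atom that gains a bond.

The forecaster pictured a silicon bridging C1 and C9, with negative charge spread over the ring. The forecaster reasoned that a group able to carry this charge at C9 would lower the barrier. A nitro group should take that charge onto its oxygens. The forecaster argued that fluorine would work partly against the shift, because its lone pairs would push electron density into the ring. The forecaster concluded that the nitro member would have the distinctly lower barrier, and it also guessed a size for the gap.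

Barriers are counted from the reactant at its lowest located minimum; unless something else is named they are given in electronic energy, in the gas phase, at ωB97M-V/def2-TZVP//B3LYP-D3(BJ)/def2-SVP. On the direction of the effect, the blind forecast that the nitro member would have the lower barrier holds: the barrier in electronic energy above the reactant at its lowest located minimum at ωB97M-V/def2-TZVP//B3LYP-D3(BJ)/def2-SVP in the gas phase for the fluoro member, 18.8 kcal/mol, is higher than that for the nitro member, 14.2 kcal/mol. The blind forecast of 4.0 kcal/mol for the gap by which the nitro member would lie below the other, both barriers taken in electronic energy above the reactant at its lowest located minimum at ωB97M-V/def2-TZVP//B3LYP-D3(BJ)/def2-SVP in the gas phase, came out 0.6 kcal/mol too small, which counts as a hit. In the calculation, the barrier in electronic energy above the reactant at its lowest located minimum at ωB97M-V/def2-TZVP//B3LYP-D3(BJ)/def2-SVP in the gas phase of the nitro member lies 4.6 kcal/mol below that of the fluoro member.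

The question now moves to the saddle point, and to the new bond on the carbon that bears the varied group. Si8-C9 at the transition state of the nitro member, 2.26 Å, is longer than that bond at the transition state of the fluoro member, 2.22 Å. Inside each saddle point the two silicon distances can be set side by side: Si8-C9 at the transition state of the fluoro member, 2.22 Å, is shorter than Si8-C1, 2.26 Å, while Si8-C9 at the transition state of the nitro member, 2.26 Å, and Si8-C1, 2.27 Å, are about the same. The next matter is how far the bonds have changed, and by bond order is meant the Wiberg bond order in the IAO basis, at B3LYP-D3(BJ)/def2-SVP. The two members are about the same in the Si8-C1 distance, the mean share of their change in bond order that the two forming and breaking bonds have made and the synchronicity, all at the transition state. As for the position along the path, the transition state is central in both members. The end of the step comes next: the reaction energy in electronic energy between the separate, relaxed molecules of the two sides at ωB97M-V/def2-TZVP//B3LYP-D3(BJ)/def2-SVP in the gas phase for the fluoro member, 8.0 kcal/mol, is higher than that for the nitro member, 3.2 kcal/mol. A final look goes to the level of the geometries, where the barrier in electronic energy above the reactant at its lowest located minimum at B3LYP-D3(BJ)/def2-SVP in the gas phase for the fluoro member, 20.2 kcal/mol, is higher than that for the nitro member, 15.8 kcal/mol.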